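The forecaster could see the two drawn structures, the list of bonds that change, and the method and medium to be used; it could see no energy, no length and no bond order. The reactant is `C/C(O)=[C:4](/O)[CH:6](N)[C-:5]=[NH2+:3]` and the product is `C/C(O)=[C:4](O)\[C:5]([NH2:3])=[CH:6]/N`. In the reactant, C6 carries a hydrogen and an amino group and is bonded both to the enol carbon C4 and to C5. C5 bears a formal negative charge and is drawn with a double bond to N3, which bears the formal positive charge. In the product both formal charges are gone, N3 is an amino nitrogen on C5, C5-C6 has become a double bond, and C4 is attached to C5. The step is therefore a shift of C4 from one carbon to its neighbour: C4-C5 forms and C4-C6 breaks. C4, C5 and C6 are the three atoms of the ring at the transition state.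

From the structures alone, the forecaster reasoned that the loss of charge separation and the gain of an extended conjugated system should make the step strongly downhill. The forecaster pictured a bridged arrangement in which C4 would be bound partly to both carbons. It reasoned that a vinyl-type migrating carbon should suit such a bridge, since its own double bond could take up electron density from C5 while the old bond would loosen. The forecaster held that the hydroxyl group on C4 and the amino group on C6 would stabilise the bridge. The forecaster argued that a reactive, charge-separated starting point without any surrounding medium should need only a low climb. It therefore expected a transition state that would look like the reactant, with the old bond only slightly stretched and the new bond still long.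

The geometry comes before the energy. At the start of the path the calculation gives C4-C6 at 1.51 Å at the reactant end of the path. At the saddle point it gives C4-C5 at 1.57 Å and C4-C6 at 1.68 Å at the transition state, and at the far end the new bond is found as C4-C5 at 1.47 Å at the product end of the path. For the bonding analysis, the bond orders are of Wiberg's kind, in the IAO basis and the charges are IAO charges, at B3LYP-D3(BJ)/def2-SVP. The three-membered ring then shows C4-C5 with a bond order of 0.79 at the transition state and C4-C6 with a bond order of 0.62. Expressed as progress, C4-C5 has covered 73% of the way to its product bond order, whereas C4-C6 has covered 37% of the way to its product bond order. The two flanking bonds of the shifting framework appear as C5-N3 with a bond order of 1.10 and C5-C6 with a bond order of 1.13. The measure of how evenly the changes proceed is a synchronicity of 0.67 at the transition state, and on average the two forming and breaking bonds stand at 55% of their change in bond order at the transition state. The charge on the receiving carbon can be followed as well: the calculation gives C5 with a charge of -0.14 e at the reactant end of the path and then C5 with a charge of -0.23 e at the transition state.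

What remains is the height of the saddle point and the energy of the product. As for conventions, the level is ωB97M-V/def2-TZVP//B3LYP-D3(BJ)/def2-SVP in the gas phase and the energies are given in electronic energy, unless something else is named; a barrier is counted from the minimum at the reactant end of the path. The calculation gives a barrier of 21.8 kcal/mol in electronic energy above the minimum at the reactant end of the path at ωB97M-V/def2-TZVP//B3LYP-D3(BJ)/def2-SVP in the gas phase. For the whole step it gives a reaction energy of -31.5 kcal/mol in electronic energy between the minima at the two ends of the path at ωB97M-V/def2-TZVP//B3LYP-D3(BJ)/def2-SVP in the gas phase.

The guesses can now be taken one at a time. On the height of the climb, the blind forecast of 13.0 kcal/mol for the barrier in electronic energy above the minimum at the reactant end of the path at ωB97M-V/def2-TZVP//B3LYP-D3(BJ)/def2-SVP in the gas phase came out 8.8 kcal/mol too low. On the new bond, the blind forecast of 2.05 Å for C4-C5 at the transition state came out 0.48 Å too long. On the old bond, the forecast of 1.72 Å for C4-C6 came out 0.04 Å too long, which counts as a hit. On the place of the saddle point along the path, the blind forecast that the transition state would be early does not hold: the saddle point is central.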